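Both reactions start from the same kind of ring, four nitrogen atoms and two carbon atoms, and both bring in the same partner, `C#C`. Written out with labels for the 1,3-dioxolan-2-yl member, the reaction is `C1COC([c:8]2[n:10][n:11][cH:2][n:7][n:6]2)O1.[CH:1]#[CH:5]>>C1COC([C@:8]23[N:10]=[N:11][C@H:2]([N:7]=[N:6]2)[CH:1]=[CH:5]3)O1`. C2-C1 and C8-C5 form in the same step, and the two carbons of the partner end up bridging C2 and C8. Around the old ring, N7-N6 and N11-N10 rise to double bonds, while C2-N7, C2-N11, N6-C8 and N10-C8 drop to single bonds.

What differs is one group. On C8 stands the 1,3-dioxolan-2-yl group in `[cH:2]1[n:11][n:10][c:8](C2OCCO2)[n:6][n:7]1` and the cyclopropyl group in `[cH:2]1[n:11][n:10][c:8](C2CC2)[n:6][n:7]1`. C8 is one of the two ring carbons that gain a bond, so the change sits directly on a reacting atom. C2, across the ring, carries hydrogen in both. What does this one change do to the barrier?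

Unless something else is named, barriers are counted from the separated molecules and given in electronic energy, in the gas phase, at ωB97M-V/def2-TZVP//B3LYP-D3(BJ)/def2-SVP. On that footing, going from the cyclopropyl member to the 1,3-dioxolan-2-yl member lowers the barrier in electronic energy above the separated molecules at ωB97M-V/def2-TZVP//B3LYP-D3(BJ)/def2-SVP in the gas phase by 2.7 kcal/mol, from 18.1 kcal/mol to 15.4 kcal/mol.

The next question turns to the new bonds themselves, and by bond order is meant the Wiberg bond order in the IAO basis, at B3LYP-D3(BJ)/def2-SVP. C8 bears the group. The bond to ask about is C8-C5, beside C2-C1: which of the two has come further in each member? C2-C1 and C8-C5 are about equally far along at the transition state of the 1,3-dioxolan-2-yl member, and at the transition state of the cyclopropyl member, C2-C1 and C8-C5 are about equally far along.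

Where on the path do the two saddle points stand? In the calculation, the transition state is early in both members. Set side by side, the two members are about the same in the mean share of their change in bond order that the two forming bonds have made, the share of its change in bond order that C2-C1 has made, the share of its change in bond order that C8-C5 has made and the synchronicity, all at the transition state.

Where does the step end for each member? The reaction energy in electronic energy between the separate, relaxed molecules of the two sides at ωB97M-V/def2-TZVP//B3LYP-D3(BJ)/def2-SVP in the gas phase for the 1,3-dioxolan-2-yl member, -42.7 kcal/mol, is lower than that for the cyclopropyl member, -38.4 kcal/mol.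

And the barriers at the level used for the geometries? The barrier in electronic energy above the separated molecules at B3LYP-D3(BJ)/def2-SVP in the gas phase for the cyclopropyl member, 14.8 kcal/mol, is higher than that for the 1,3-dioxolan-2-yl member, 10.7 kcal/mol.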